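Two bonds have to be made between `N#C[c:9]1[cH:6][cH:2]o[cH:5]1` and `[O:8]=[CH:7]c1cccs1`: C2-C7 forms and C5-O8 forms. No bond of either molecule breaks outright. C2 and C5 are the two carbon atoms next to the ring oxygen of the furan, and C7 and O8 are the carbon and oxygen atoms of the aldehyde group on the thiophene ring. Within the furan, C2-C6 drops to a single bond, C9-C5 drops to a single bond, and C6-C9 rises to a double bond; C9 carries the cyano group. In the aldehyde, C7-O8 drops to a single bond. The product `N#C[C:9]1=[CH:6][C@H:2]2O[C@@H:5]1[O:8][C@@H:7]2c1cccs1` is bicyclic, with the former furan oxygen as a bridge. At the transition state the reacting atoms C2, C6, C9, C5, O8 and C7 form a ring of six atoms, in the exo arrangement. How high is this saddle point, and from which zero and in which kind of energy is its height counted?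

A convention comes before any value: the level is ωB97M-V/def2-TZVP//B3LYP-D3(BJ)/def2-SVP in the gas phase and the energies are given in electronic energy, unless something else is named; a barrier is counted from the separated molecules. Under this convention the computed result is a 29.6 kcal/mol barrier in electronic energy above the separated molecules at ωB97M-V/def2-TZVP//B3LYP-D3(BJ)/def2-SVP in the gas phase.

The kind of energy is varied next. Zero-point energy is the vibrational energy that a molecule keeps even in its lowest vibrational state. With this term included, the calculation finds a 30.7 kcal/mol barrier in electronic energy with zero-point energy above the separated molecules at ωB97M-V/def2-TZVP//B3LYP-D3(BJ)/def2-SVP in the gas phase. The thermal terms then lead to a 30.2 kcal/mol barrier in enthalpy above the separated molecules at ωB97M-V/def2-TZVP//B3LYP-D3(BJ)/def2-SVP in the gas phase. What does the step to free energy do? On the geometry level itself, going from electronic energy to free energy (harmonic, 1 atm) at B3LYP-D3(BJ)/def2-SVP in the gas phase raises the barrier, counted from the separated molecules, by 14.1 kcal/mol. The same saddle point is then quoted as a 43.7 kcal/mol barrier in free energy (harmonic, 1 atm) above the separated molecules at ωB97M-V/def2-TZVP//B3LYP-D3(BJ)/def2-SVP in the gas phase. The soft vibrations can be handled in another way, and this treatment yields a 44.6 kcal/mol barrier in free energy (low modes after Grimme, 1 atm) above the separated molecules at ωB97M-V/def2-TZVP//B3LYP-D3(BJ)/def2-SVP in the gas phase. A change of the standard state, with that treatment kept, leaves a 42.7 kcal/mol barrier in free energy (low modes after Grimme, 1 M) above the separated molecules at ωB97M-V/def2-TZVP//B3LYP-D3(BJ)/def2-SVP in the gas phase.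

The remaining choice is the starting point of the count. The two partners form a complex ahead of the saddle point, and this complex is a zero of its own. Counted from there, the same structure stands as a 34.9 kcal/mol barrier in electronic energy above the complex of the two partners at ωB97M-V/def2-TZVP//B3LYP-D3(BJ)/def2-SVP in the gas phase. In free energy the complex as zero gives a 37.0 kcal/mol barrier in free energy (low modes after Grimme, 1 atm) above the complex of the two partners at ωB97M-V/def2-TZVP//B3LYP-D3(BJ)/def2-SVP in the gas phase. How far apart do the two zeros lie on the level of the geometry? There, counted from the complex of the two partners the barrier in electronic energy at B3LYP-D3(BJ)/def2-SVP in the gas phase is 7.4 kcal/mol higher than counted from the separated molecules. The depth of the complex is no sharp number here: in a double-zeta basis close partners borrow each other's basis functions, and that lowers both the complex and the transition state by a few kcal/mol against the separated molecules.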